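Start with what sits on the reacting atoms in `COC(=O)C[N+:2](=[CH2:7])[O-:1].C[C:6]([N+](=O)[O-])=[CH2:4]>>COC(=O)C[N:2]1[CH2:7][C@@:6](C)([N+](=O)[O-])[CH2:4][O:1]1`. As drawn, from left to right, this step is a 1,3-dipolar cycloaddition of a nitrone to an alkene. The nitrone `[CH2:7]=[N+:2]([O-:1])CC(=O)OC` has a formal positive charge on its nitrogen, N2, and a formal negative charge on the oxygen attached to it, O1. N2 is double-bonded to C7, a bare methylene end with two hydrogens. The third group on N2 is a methylene carrying a methyl ester, which places the ester group one carbon away from the reacting nitrogen. The alkene `[CH2:4]=[C:6](C)[N+](=O)[O-]` has two distinct ends. C6 holds a methyl group and a nitro group, and C4 is a bare methylene end with two hydrogens. The nitro group therefore stands directly on a reacting carbon.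

Two bonds form in this step. C7-C6 joins the carbon of the nitrone to the substituted carbon of the alkene, and O1-C4 joins the oxygen of the nitrone to the methylene end of the alkene. C7-N2 drops to a single bond, and C6-C4 drops to a single bond. At the saddle point of the calculation the reacting atoms form a ring of five atoms, and the transition state is exo.

The product `COC(=O)C[N:2]1[CH2:7][C@@:6](C)([N+](=O)[O-])[CH2:4][O:1]1` has a new saturated ring of five atoms, and the formal charges on N2 and O1 are gone. N2 now bears the side chain with the ester group, and C6 bears the methyl group, the nitro group, C7 and C4, four different neighbours, as a stereocentre.

Counted from the complex of the two partners: electronic energies, gas phase, geometries from B3LYP-D3(BJ)/def2-SVP throughout. From the separated molecules this step's barrier at B3LYP-D3(BJ)/def2-SVP reads 1.3 kcal/mol; they first bind to a complex 10.6 kcal/mol below them, and from that complex the barriers here are counted. The depth of the complex is no sharp number here: in a double-zeta basis close partners borrow each other's basis functions, and that lowers both the complex and the transition state by a few kcal/mol against the separated molecules. +3.7 kcal/mol: by so much this step's barrier moves from B3LYP-D3(BJ)/def2-SVP, 11.9 kcal/mol, to ωB97M-V/def2-TZVP, 15.6 kcal/mol. In its class, 386 steps computed alike, the same change comes to +2.8 kcal/mol in the median and to between +1.4 kcal/mol and +4.1 kcal/mol in eight of ten: this step lies inside that span. What to allow for on a next step of this class computed alike: 1.4 kcal/mol around the barrier at B3LYP-D3(BJ)/def2-SVP with the class's median added, as in eight of ten or more of these steps. This step's own sum, 14.7 kcal/mol, misses its barrier at ωB97M-V/def2-TZVP by 0.9 kcal/mol: within the allowance; with nothing added the two barriers lie 3.7 kcal/mol apart; this step is one of the 386 steps counted.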